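Here is the step as drawn: `c1c2n(CC)cc(c(=O)c2cc(c1N1CCN(CC1)Cc1nnn([CH:1]C(C)C)c1)F)C(=O)O.N#C[CH:7]=[CH2:6]>>n1(cc(CN2CCN(c3c(F)cc4c(c(C(=O)O)cn(CC)c4c3)=O)CC2)nn1)[C@@H:1](C(C)C)[CH2:6][CH:7]C#N`. Take C1 in the substrate. It carries one hydrogen and an isopropyl group, and its third neighbour is a nitrogen of the triazole ring. That ring hangs by a methylene linker on a piperazine nitrogen, and the other piperazine nitrogen joins the fluorinated quinolone core, which bears the carboxylic acid.

Now the acrylonitrile. C6 is its methylene end, with two hydrogens. C7 carries one hydrogen and the cyano group.

What has to change? Compare the two sides and you see it. One new bond, C1-C6, forms. C6-C7 becomes a single bond. Nothing is drawn as breaking. In the product C1 has four neighbours and C7 has three.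

The step is an addition of a carbon radical to an alkene that carries an acceptor group.

Two questions are open for you. How long is C1-C6 at the saddle point? And how does C6-C7 compare there with the double bond and the single bond? The optimised structure has C1-C6 at 2.25 Å in the transition structure, beside C6-C7 at 1.36 Å at the saddle. For comparison, you have C6-C7 measuring 1.33 Å at the start of the path, and C6-C7 measuring 1.49 Å at the path's end. And the new bond itself? You find a C1-C6 length of 1.54 Å at the product end of the path.

Now for the energies: the scale is gas-phase electronic energy, from the complex of both partners. OrbMol v2 (a neural network potential) supplied both geometries and energies. How high is this step? The computation yields an 11.6 kcal/mol barrier. And what is the balance of the whole step? You are left with a reaction energy that comes to -20.9 kcal/mol from the first minimum to the last. The barrier is counted from a single arrangement and conformer of the partners, and a lower one is not ruled out. The potential imitates ωB97M-V with def2-TZVPD.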